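`F[C:1]1=[CH:7][CH2:8][CH2:10][CH:11]=[CH:12]1.O=C1OC(=O)[CH:9]=[CH:4]1`

Where do H10 and H8 stand at the saddle point, on their way from one ring to the other? Let us put the reaction on the board: `F[C:1]1=[CH:7][CH2:8][CH2:10][CH:11]=[CH:12]1.O=C1OC(=O)[CH:9]=[CH:4]1>>F[c:1]1[cH:7][cH:8][cH:10][cH:11][cH:12]1.O=C1OC(=O)[CH2:9][CH2:4]1`. The step drawn here, read from left to right, is a transfer of two hydrogens from a dihydroarene to an alkene, drawn as one step. Partner A is `F[C:1]1=[CH:7][CH2:8][CH2:10][CH:11]=[CH:12]1`, which bears C1, H10, H8, C7, C8, C10, C11 and C12, and partner B is `O=C1[CH:4]=[CH:9]C(=O)O1`, which bears C4 and C9.

We read the drawing bond by bond. H8-C8 and C10-H10 break, while H8-C4 and H10-C9 form. C8 and C10 are neighbours in the ring of partner A, flanked by C7 and C11, and the fluorine sits on C1, the neighbour of C7. C4 and C9 are the two carbons of the double bond of partner B, and each of them sits next to a carbonyl group. C4-C9 drops to a single bond. Each of these two carbons takes one hydrogen: H8 goes to C4 and H10 goes to C9.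

Do the four bonds change in a single stretch of the path, or does the path pause at an intermediate? Along the path the bonds change in one stage.

Now we look at the saddle point itself. Its geometry has H8-C4 at 1.42 Å and H10-C9 at 1.55 Å and H8-C8 at 1.33 Å and C10-H10 at 1.26 Å at the transition state. How far has each bond come? For this question, bond orders are Wiberg bond orders in the IAO basis and charges are IAO charges, at B3LYP-D3(BJ)/def2-SVP. For H8, H8-C4 stands at 43% of its change in bond order at the transition state, and H8-C8 stands at 46% of its change in bond order. For H10, H10-C9 stands at 32% of its change in bond order, and C10-H10 stands at 37% of its change in bond order. C10-H10 and H10-C9 are about equally far along at the transition state. On average the four forming and breaking bonds stand at 39% of their change in bond order at the transition state, and the transition state is early.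

Which partner gives up electrons as the hydrogens cross? Partner A has given up 0.28 e of charge at the transition state, and partner B has taken up 0.28 e of charge at the transition state.

What does it cost to bend each partner into shape? We now turn to energies, and energies are given in electronic energy at ωB97M-V/def2-TZVP//B3LYP-D3(BJ)/def2-SVP in the gas phase, unless something else is named, and a barrier is counted from the complex of the two partners. The electronic distortion energy of partner A at B3LYP-D3(BJ)/def2-SVP in the gas phase, 32.0 kcal/mol, is larger than that of partner B, 11.1 kcal/mol. Set against that cost, the calculation has an electronic interaction energy of -26.2 kcal/mol between the two distorted partners at the transition state at B3LYP-D3(BJ)/def2-SVP in the gas phase.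

How high is the barrier, then? We arrive at a 33.7 kcal/mol barrier in electronic energy above the complex of the two partners at ωB97M-V/def2-TZVP//B3LYP-D3(BJ)/def2-SVP in the gas phase.

And where does the step end? It closes with a reaction energy in electronic energy between the minima at the two ends of the path at ωB97M-V/def2-TZVP//B3LYP-D3(BJ)/def2-SVP in the gas phase that comes to -39.9 kcal/mol.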